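`C/N=[C:5](C)\[C:9](N)=[N:1]\C`

Notes to self on a 1,2-shift. The ring in which the bonds change has three atoms, C5, C9 and N1, and it exists as a ring only at the saddle point. In the reactant `C/N=[C:5](C)\[C:9](N)=[N:1]\C` the chain runs C5 to C9 to N1: C5 is an imine carbon with a methyl group, C9 carries the amino group and is drawn with a double bond to N1, and N1 carries a methyl group. In the product `C/N=[C:5](/C)[N:1](C)[C-:9]=[NH2+]` the imine carbon C5 is attached to N1, and C9 is left at the end of the chain, drawn with a negative formal charge next to a positively charged nitrogen that holds two hydrogens.

Reading the two drawings against each other gives the bond list. C5-N1 forms. C9-C5 breaks. C9-N1 drops to a single bond, and the bond from C9 to the amino nitrogen rises to a double bond. So the imidoyl carbon C5 walks from C9 over to its neighbour N1, and N1 ends up with three substituents: C5, C9 and its methyl group.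

The saddle point and the minima on both sides of it were optimised at B3LYP-D3(BJ)/def2-SVP in the gas phase. The other levels are single points on those geometries.

Questions to keep open while reading on. How high is the climb for this shift at the level of the geometries? How much does the number move when the dispersion term is taken out? How much does it move on going to the other level with its own basis set? And what does the reaction energy come to at each level?

Convention before any energy: what follows is electronic energy at B3LYP-D3(BJ)/def2-SVP in the gas phase wherever nothing else is named, with each barrier counted from the minimum at the reactant end of the path.

Barriers in a row: the calculation gives that on the geometries optimised at B3LYP-D3(BJ)/def2-SVP, the saddle point's and those of the minima on both sides, the barrier in electronic energy above the minimum at the reactant end of the path in the gas phase comes to 56.4 kcal/mol at B3LYP-D3(BJ)/def2-SVP, 56.7 kcal/mol at B3LYP/def2-SVP and 57.5 kcal/mol at M06-2X/def2-TZVP.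

Now the reaction energies, same order of levels. At the level of the geometries the calculation gives a reaction energy of 24.2 kcal/mol in electronic energy between the minima at the two ends of the path at B3LYP-D3(BJ)/def2-SVP in the gas phase. Taking out the dispersion term, it gives a reaction energy of 24.6 kcal/mol in electronic energy between the minima at the two ends of the path at B3LYP/def2-SVP//B3LYP-D3(BJ)/def2-SVP in the gas phase. The third level gives a reaction energy of 23.2 kcal/mol in electronic energy between the minima at the two ends of the path at M06-2X/def2-TZVP//B3LYP-D3(BJ)/def2-SVP in the gas phase.

Then the shifts in the barrier. For the dispersion term, at B3LYP-D3(BJ)/def2-SVP, in electronic energy, the D3(BJ) dispersion term moves the barrier, counted from the minimum at the reactant end of the path, by 0.3 kcal/mol, which counts as about the same. For the third level, set against B3LYP-D3(BJ)/def2-SVP, M06-2X/def2-TZVP//B3LYP-D3(BJ)/def2-SVP raises the barrier, counted from the minimum at the reactant end of the path, by 1.1 kcal/mol, both in electronic energy in the gas phase.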